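A boron group on the oxygen and a branched chain ending in a methyl ester sit on the carbonyl unit in `COC(=O)C[C@@H](C)[CH:7]=[O+:1][BH3-:3]>>COC(=O)C[C@@H](C)[CH2:7][O:1][BH2:3]`.

As drawn, from left to right, this step is a hydride shift from boron to carbon in the Lewis adduct of a borane and a carbonyl compound.

What stands at each reacting atom? C7 bears one hydrogen and a double bond to O1, and its neighbour in the chain is a stereocentre carrying a methyl group and a methylene that leads to the ester group. O1 has a formal positive charge and a bond to B3. B3 has a formal negative charge and bears three hydrogens, H3 among them.

Which bonds change? H3 passes from B3 to C7: the H3-C7 bond forms and the B3-H3 bond breaks. C7-O1 drops to a single bond.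

What does the product look like? In `[BH2:3][O:1][CH2:7][C@H](C)CC(=O)OC`, C7 is a methylene carbon bearing the former H3 and one further hydrogen. O1 stands between C7 and B3 and has no formal charge. B3 keeps two hydrogens and has no formal charge either.

The zero of every barrier is the reactant at its lowest located minimum; all barriers rest on electronic energies from B3LYP-D3(BJ)/def2-SVP; a solvent model enters by single points alone, on the geometries optimised in the gas phase.

In the gas phase this step's barrier is 16.7 kcal/mol; in a conductor-like polarizable continuum model of toluene it is 18.9 kcal/mol; that makes a shift of +2.2 kcal/mol.

Across the 257 steps counted in this class, the shifts centre on a median of +1.5 kcal/mol, with eight of ten inside +1.1 kcal/mol to +1.9 kcal/mol; this step belongs to those counted and lies above that span.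

Where a further step of this class comes in, its barrier in the gas phase plus 1.5 kcal/mol stands for the one in the conductor-like model of toluene; the margin that goes with the estimate is 0.4 kcal/mol (so far does the span reach from its median); the margin takes up the spread of the shift: how near a continuum model comes to a real solvent is another matter.

For the step at hand, 16.7 kcal/mol plus 1.5 kcal/mol gives 18.2 kcal/mol, while the conductor-like model of toluene gives 18.9 kcal/mol, a distance of 0.7 kcal/mol, outside the margin; with nothing added the gap would be 2.2 kcal/mol.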